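`CO[C:3]1=[N:7][C@@H:4](c2ccoc2)[CH2:8]1>>CO[C:3](/[N:7]=[CH:4]/c1ccoc1)=[CH2:8]`

`CO[C:3]1=[N:7][C@H:4](C2OCCO2)[CH2:8]1>>CO[C:3](/[N:7]=[CH:4]/C1OCCO1)=[CH2:8]`

The two reactions drawn here belong to one class: read from left to right, each is a four-electron ring opening of a 1-azetine.

The single change between the two structures is the group on C4: a 3-furyl group in the 3-furyl member and a 1,3-dioxolan-2-yl group in the 1,3-dioxolan-2-yl member. The 3-furyl group is a five-membered ring with one oxygen, joined through a ring carbon that is not adjacent to that oxygen. The 1,3-dioxolan-2-yl group is a saturated five-membered ring with two oxygens, joined through the carbon that lies between them.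

Each reactant is a four-membered ring of one nitrogen and three carbons. Around the ring run C3, N7, C4 and C8: C3 carries a methoxy group and is doubly bonded to N7, C4 carries one hydrogen and the varied group, and C8 is a methylene. In both members C8-C4 breaks and the ring opens. In the same step, C8-C3 rises to a double bond, N7-C4 rises to a double bond and C3-N7 drops to a single bond. The varied group thus stands directly on a reacting atom, at one end of the bond that breaks. Each product is an open chain running from the terminal methylene C8 through C3 and N7 to C4.

A gap is called only where it is larger than 1.0 kcal/mol; both members' barriers are counted from the reactant at its lowest located minimum; the barriers are told in electronic energy, in the gas phase; one set of geometries, from B3LYP-D3(BJ)/def2-SVP, serves both levels.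

At B3LYP/def2-SVP, the 3-furyl member has a barrier of 28.7 kcal/mol and the 1,3-dioxolan-2-yl member one of 37.3 kcal/mol: the 3-furyl member has the lower one, by 8.6 kcal/mol.

At B3LYP-D3(BJ)/def2-SVP the calculation gives 28.7 kcal/mol for the 3-furyl member and 38.1 kcal/mol for the 1,3-dioxolan-2-yl member; the 3-furyl member's is the lower by 9.4 kcal/mol.

The barriers move by 0.0 kcal/mol for the 3-furyl member and by +0.8 kcal/mol for the 1,3-dioxolan-2-yl member between B3LYP/def2-SVP and B3LYP-D3(BJ)/def2-SVP; the 1,3-dioxolan-2-yl member's barrier less the 3-furyl member's makes a gap of +8.6 kcal/mol before the change and of +9.4 kcal/mol after, a move of 0.8 kcal/mol.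

Among 399 counted pairs that 336 reactions of the class form, the same change of level moves a barrier by 0.3 kcal/mol in the median and a pair's gap by 0.2 kcal/mol, sizes without sign; eight of ten gaps move by 0.8 kcal/mol or less; where the gap is called at B3LYP/def2-SVP, in 266 pairs, the order holds at B3LYP-D3(BJ)/def2-SVP in 254, turns in none and is too close to call in 12; the count holds this pair too.

Should a further pair of this class come up, the gap at B3LYP/def2-SVP carries over to B3LYP-D3(BJ)/def2-SVP as it is, within 0.8 kcal/mol in eight cases of ten; the barriers themselves move somewhat further: 0.3 kcal/mol in the median against 0.2 kcal/mol, less than twice as far; these numbers are on the change of level alone, not on how true either level is.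

Worked on this pair: a move of 0.8 kcal/mol, within the 0.8 kcal/mol that eight of ten keep; the order of the two holds, with the 3-furyl member the lower at B3LYP/def2-SVP as at B3LYP-D3(BJ)/def2-SVP.

How often such an estimate holds was counted on some computed cases of the class; for further cases it may hold less often.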